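Let us put up what the forecaster could see: the drawn structures, the list of bonds that change, and the question asked. No energy and no distance from any calculation was available to it. The reactant is `C#C[C@@H](C#N)CO`, and it goes to `C#CC=C=N` and `C=O`; with labels on the reacting atoms, `C#C[C@@H:2]([C:3]#[N:1])[CH2:4][OH:8]>>C#C[CH:2]=[C:3]=[NH:1].[O:8]=[CH2:4]`.

We read the drawing together. H8 sits on O8, O8 on C4, C4 on C2, C2 on C3, and C3 carries N1. That is a chain of six atoms, and when H8 reaches N1 the chain becomes a ring of six. N1-H8 forms, O8-H8 breaks, C4-C2 breaks. O8-C4 rises to a double bond, and so does C2-C3, while C3-N1 drops from a triple to a double bond. An ethynyl group stands on C2 as a spectator.

Now the forecast. The forecaster reasoned that the hydrogen would pass through one cyclic transition state while the carbon skeleton splits. It thought that a nitrile nitrogen would be a reluctant taker of hydrogen. It reasoned that the cumulated product would be costly in energy, so that the step should run uphill. On both counts it expected a high barrier. The forecaster argued that an uphill step should have a late transition state. It therefore expected the carbon-carbon bond to be long already at that point, and it expected the new bond from nitrogen to hydrogen to be close to made.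

We turn to the calculation, geometry to begin with. It finds C4-C2 at 1.56 Å at the reactant end of the path and O8-H8 at 0.97 Å. At the saddle point it gives N1-H8 at 1.26 Å and O8-H8 at 1.25 Å and C4-C2 at 2.33 Å at the transition state. The vibration that carries the system over the top appears as a single imaginary frequency of 1197i cm-1. For the path as a whole, the path has a single stage.

How far has each bond gone? A word on terms: by bond order is meant the Wiberg bond order in the IAO basis, by charge the IAO charge. By that yardstick, N1-H8 stands at 54% of its change in bond order at the transition state, and O8-H8 stands at 57% of its change in bond order. For the carbon skeleton, C4-C2 stands at 66% of its change in bond order. Over all of them, the three forming and breaking bonds have made 59% of their change in bond order on average.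

Now the height of the climb, and the convention comes with it: barriers are counted from the minimum at the reactant end of the path; unless something else is named they are given in electronic energy, in the gas phase, at B3LYP-D3(BJ)/def2-SVP. The calculation gives a barrier of 38.9 kcal/mol in electronic energy above the minimum at the reactant end of the path at B3LYP-D3(BJ)/def2-SVP in the gas phase. For the step from end to end it gives a reaction energy of 25.7 kcal/mol in electronic energy between the minima at the two ends of the path at B3LYP-D3(BJ)/def2-SVP in the gas phase.

We go through the guesses one at a time. On the height: the blind forecast of 52.0 kcal/mol for the barrier in electronic energy above the minimum at the reactant end of the path at B3LYP-D3(BJ)/def2-SVP in the gas phase came out 13.1 kcal/mol too high. On where the saddle point lies along the path: the blind forecast that the transition state would be late does not hold: the transition state is central. On the bond to nitrogen: the blind forecast of 1.30 Å for N1-H8 at the transition state came out 0.04 Å too long, which counts as a hit. On the carbon skeleton: the forecast of 2.10 Å for C4-C2 came out 0.23 Å too short. With the geometries unchanged, a better level, ωB97M-V/def2-TZVP, gives this step a barrier of 48.2 kcal/mol and a reaction energy of +32.8 kcal/mol.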